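Where does the hydroxyl hydrogen go in this step, and how high is the barrier?

Let us begin with the drawing: `[CH2:7]=[O+:5][O-:3].FC(F)C1([OH:9])CCCC1>>FC(F)C1([O:9][CH2:7][O:5][OH:3])CCCC1`. Partner A is `[CH2:7]=[O+:5][O-:3]`, which bears O3, O5 and C7, and partner B is `[OH:9]C1(C(F)F)CCCC1`, which bears H9 and O9. In partner A, C7 is a methylene end bonded to O5. O5 carries the positive formal charge and is bonded to O3, which carries the negative formal charge. Partner B has a five-membered ring of carbons, and one ring carbon bears both a difluoromethyl group and a hydroxyl group. O9 is the oxygen of that hydroxyl group and H9 is its hydrogen.

As drawn, from left to right, this step is an addition of the O-H bond of a single water or alcohol molecule across a carbonyl oxide, computed in the gas phase.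

Now compare the two sides of the arrow. Two bonds form, C7-O9 and O3-H9, and O9-H9 breaks, while C7-O5 drops to a single bond. The right side shows one chain running from the ring carbon through O9, C7, O5 and O3 to H9, and the formal charges on O5 and O3 are gone.

That leaves several questions. Which frontier orbitals of the two partners lie closest in energy? How long are the bonds at the transition state? Does H9 leave O9 and reach O3 in one movement? Where does the transition state lie between the two ends, and how high is it?

Take the orbitals to begin with: the gap from the HOMO of partner B to the LUMO of partner A at B3LYP-D3(BJ)/def2-SVP, 5.1 eV, is smaller than the gap from the HOMO of partner A to the LUMO of partner B at B3LYP-D3(BJ)/def2-SVP, 8.0 eV.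

Next comes the geometry. The optimised saddle point has lengths of 2.03 Å for C7-O9 and 1.48 Å for O3-H9 and 1.07 Å for O9-H9 at the transition state. At the ends of the path, the calculation has an O9-H9 distance of 0.99 Å at the reactant end of the path, a C7-O9 distance of 1.40 Å at the product end of the path and an O3-H9 distance of 0.97 Å.

To follow the bonds from here, note that charges are IAO charges and bond orders are Wiberg bond orders in the IAO basis, at B3LYP-D3(BJ)/def2-SVP. How far has each one come? C7-O9 has covered 33% of the way to its product bond order at the transition state. O3-H9 has covered 20% of the way to its product bond order, and O9-H9 has covered 19% of the way to its product bond order. For the hydrogen itself, O3-H9 and O9-H9 are about equally far along at the transition state, and along the path O3-H9 and O9-H9 change together. The double bond of partner A shows a bond order of 1.45 for C7-O5 at the transition state.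

Where does that place the saddle point? The three forming and breaking bonds have made 24% of their change in bond order on average, and the transition state is early. The path runs in one stage, with a synchronicity of 0.81 at the transition state.

Now for the height. For the energies, unless the sentence names something else, read every energy as electronic energy at PBE0-D3(BJ)/def2-SVP on geometries from B3LYP-D3(BJ)/def2-SVP in the gas phase and every barrier as measured from the complex of the two partners. The climb comes out as a 5.6 kcal/mol barrier above the complex of the two partners, in electronic energy at PBE0-D3(BJ)/def2-SVP//B3LYP-D3(BJ)/def2-SVP in the gas phase. And where does the step end? The path closes with a reaction energy that comes to -39.7 kcal/mol between the minima at the two ends of the path, in electronic energy at PBE0-D3(BJ)/def2-SVP//B3LYP-D3(BJ)/def2-SVP in the gas phase.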